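What does this step do to the carbon that carries two nitrogens, and how high is its barrier?

Let us begin with the drawing. In `C[N:3](C)[CH:6]([NH:4]/C=C\N)[CH3:8]` the carbon C6 carries four groups: the hydrogen H6, the methyl group of C8, the dimethylamino nitrogen N3 and the nitrogen N4. N4 has one hydrogen of its own and is joined to a two-carbon alkene whose other carbon bears an amino group, cis to N4 as drawn. The whole step, with its labels, is `C[N:3](C)[CH:6]([NH:4]/C=C\N)[CH3:8]>>C[N+:3](C)=[C-:6][NH:4]/C=C\N.[CH4:8]`.

This step is classed by the bonds that change in it: a carbon-hydrogen bond forms, a carbon-carbon bond breaks, a carbon-hydrogen bond breaks and a carbon-nitrogen single bond becomes a double bond; the other members are steps that start from one molecule, taken from two public data sets and computed anew, that share this pattern. Membership goes by the changing bonds and by which of them share an atom, not by what else the molecule bears; the largest member has 10 non-hydrogen atoms.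

All of the changes meet at C6. The C6-H6 bond breaks and the C6-C8 bond breaks, while the C8-H6 bond forms between the two atoms that C6 gives up. At the saddle point, C6, C8 and H6 form a three-membered ring, and N3 and N4 lie outside it. C8, with its three hydrogens and now the former H6 as well, departs as methane, `C`. In the other product, `C[N+:3](C)=[C-:6][NH:4]/C=C\N`, the C6-N3 bond rises to a double bond, N3 bears a formal positive charge, and C6 bears a formal negative charge, with N3 and N4 as its only two neighbours.

Barriers from the minimum at the reactant end of the path, in electronic energy, in the gas phase, on geometries optimised at B3LYP-D3(BJ)/def2-SVP. +1.0 kcal/mol: by so much this step's barrier moves from M06-2X/def2-TZVP, 74.0 kcal/mol, to ωB97M-V/def2-TZVP, 75.0 kcal/mol. Over 94 steps of the class, computed alike, that change has a median of -0.3 kcal/mol; its middle eight tenths run from -1.1 kcal/mol to +1.1 kcal/mol: this step lies inside that span. The class's median move is small, -0.3 kcal/mol, so it is the allowance that counts; for a next step of this class computed alike, add the class's median to its barrier at M06-2X/def2-TZVP and allow 1.4 kcal/mol either way for the barrier at ωB97M-V/def2-TZVP: the sum lay that near in eight of ten or more of the steps counted. Taken as it is, this step's barrier at M06-2X/def2-TZVP misses the one at ωB97M-V/def2-TZVP by 1.0 kcal/mol; with the median added it reads 73.7 kcal/mol and misses by 1.3 kcal/mol: within the allowance; here the barrier at M06-2X/def2-TZVP taken as it is lies nearer than the sum. This step belongs to the 94 steps counted.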